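The bonds that have to be made and broken in `C=[C:4](C[NH:6][CH:1]=O)[O:9]N>>C=[C:4]1C[NH:6]1.N[O:9][CH:1]=O` are these: N6-C4 forms, C1-O9 forms, C4-O9 breaks and N6-C1 breaks. The steps classed with this one are steps that start from one molecule, taken from two public data sets and computed anew; they share one pattern of bonds with it: a carbon-nitrogen bond forms, a carbon-oxygen bond forms, a carbon-nitrogen bond breaks and a carbon-oxygen bond breaks. In the steps of one class the same bonds change and the same ones share an atom; the members have at most 10 non-hydrogen atoms.

What is the starting molecule? It is one open chain, a formamide whose nitrogen, N6, is joined through a methylene link to C4. C4 is an alkene carbon: it bears a terminal methylene by a double bond, the link carbon and O9. O9 in turn bears an amino group.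

What sits at the other reacting atoms? N6 bears one hydrogen, the link carbon and C1. C1 is the formyl carbon, with its own hydrogen and a doubly bonded oxygen.

Which atoms take part in the change? N6, C1, O9 and C4 are the reacting atoms, and at the saddle point they form a ring of four atoms.

What comes out? Two molecules do. The new bond N6-C4 closes a three-membered ring of N6, C4 and the link carbon, a methyleneaziridine in which N6 now bears its hydrogen and C4 its exocyclic double bond. The new bond C1-O9 gives a hydroxylamine in which O9 now bears the formyl group and the amino group.

Both barriers are electronic energies in the gas phase, counted from the minimum at the reactant end of the path, on geometries from B3LYP-D3(BJ)/def2-SVP.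

Between B3LYP/def2-SVP and B3LYP-D3(BJ)/def2-SVP this step's barrier moves by -1.6 kcal/mol: from 93.7 kcal/mol to 92.1 kcal/mol. The class's own record, 107 steps computed alike: a median move of -0.2 kcal/mol, eight of ten from -0.8 kcal/mol to +0.3 kcal/mol: this step lies under the lower end of that span. In the median the class hardly moves, by -0.2 kcal/mol: what matters is the allowance; what carries over to a next step computed alike is the barrier at B3LYP/def2-SVP plus the class's median, with an allowance of 0.6 kcal/mol, as an estimate of the barrier at B3LYP-D3(BJ)/def2-SVP: eight of ten or more of the counted steps lay inside. If nothing is added, this step's barrier at B3LYP/def2-SVP is 1.6 kcal/mol off the one at B3LYP-D3(BJ)/def2-SVP; the class's median added gives a sum of 93.5 kcal/mol, 1.4 kcal/mol away: outside the allowance. This step belongs to the 107 steps counted.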